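Which groups sit on or next to the reacting atoms in `O=[S:2]1(=O)[CH2:1][CH:4]=[C:5](c2c(F)c(F)c(F)c(F)c2F)[CH2:8]1>>O=[S:2]=O.Fc1c(F)c(F)c([C:5]([CH:4]=[CH2:1])=[CH2:8])c(F)c1F`? S2 carries two oxygens, each doubly bonded, and it is joined to two methylene carbons, C1 and C8. C4 bears one hydrogen. C5 bears a pentafluorophenyl group, a benzene ring with fluorine on each of its carbons other than the one bonded to C5. No atom bears a formal charge on either side of the arrow.

What ring does the reactant contain? Sulfur and four carbons close a five-membered ring, and the one double bond of that ring joins C4 to C5. The two methylene ends have different neighbours: C8 stands next to the carbon with the aryl group, and C1 stands next to the carbon with the hydrogen.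

Which bonds change? C1-S2 breaks and C8-S2 breaks, and the sulfur leaves with its two oxygens as sulfur dioxide, `O=S=O`. C1-C4 rises to a double bond, C5-C8 rises to a double bond, and C4-C5 drops to a single bond. What remains is the open diene `[CH2:1]=[CH:4][C:5](=[CH2:8])c1c(F)c(F)c(F)c(F)c1F`, a chain of four carbons in the sequence C1, C4, C5, C8, with the aryl group on C5. One molecule gives two, the five-membered ring is gone, and the benzene ring is the same on both sides. No new bond appears between atoms that were unconnected in the reactant.

How high is the barrier to this loss of sulfur dioxide?

Energies are electronic, at B3LYP-D3(BJ)/def2-SVP; the barrier is counted from the minimum at the reactant end of the path; each number in a solvent rests on single points at the gas-phase geometries and is set against the gas phase; 0.5 kcal/mol or less counts as about the same. For this step the calculation finds a barrier of 19.9 kcal/mol in the gas phase.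

With the conductor-like model, acetonitrile raises the barrier by 1.5 kcal/mol; toluene raises it by 0.9 kcal/mol. With SMD, acetonitrile raises the barrier by 1.5 kcal/mol; toluene raises it by 0.9 kcal/mol. For each solvent the two continuum models, the conductor-like one and SMD, give barriers within 0.5 kcal/mol of each other.

The two oxygens on S2 stay doubly bonded on both sides of the arrow. Charges are IAO charges. The labelled atoms are the sulfur S2 and the ring carbons C1, C4, C5 and C8; at them C1-S2 and C8-S2 break, C1-C4 and C5-C8 rise to double bonds, and C4-C5 drops to a single bond. Signs aside, the labelled atoms bear 0.63 e less charge at the transition state than at the reactant end of the path. In every 100 steps computed alike whose labelled atoms bear over 0.10 e less charge, signs aside, at the transition state, acetonitrile in the conductor-like model lowers the barrier in 31, raises it in 33 and leaves it about the same in 36: this step belongs to the 33 with the higher barrier; in SMD acetonitrile raises this step's barrier. On the same geometries the more reliable ωB97M-V/def2-TZVP gives this step a gas-phase barrier of 34.0 kcal/mol.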